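`CC(C)(C)[N+:3]([B-:8](Cl)(Cl)[CH2:9][CH:5]=[CH2:1])=[CH2:4]`

Which of the bonds C1-C4 and C9-B8 has to be made, and which broken, in `CC(C)(C)[N+:3]([B-:8](Cl)(Cl)[CH2:9][CH:5]=[CH2:1])=[CH2:4]>>CC(C)(C)[N:3]([B:8](Cl)Cl)[CH2:4][CH2:1][CH:5]=[CH2:9]`?

The step drawn here, read from left to right, is a transfer of the allyl group from boron to the imine carbon within the adduct of an allylborane with an imine, over a ring of six, giving an aminoborane.

C1-C4 is the new bond, and C9-B8 breaks.

What sits at these atoms in the reactant? B8 has four neighbours and a formal negative charge: two chlorines, N3 and the methylene carbon C9. N3 bears the formal positive charge and carries B8, a tert-butyl group and, by a double bond, the methylene carbon C4. C9 is joined to the methine carbon C5, and a double bond links C5 to the terminal methylene carbon C1.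

Which other bonds change as drawn? C1-C5 drops to a single bond, C5-C9 rises to a double bond, and N3-C4 drops to a single bond.

What does the product look like at these atoms? Neither B8 nor N3 bears a formal charge, and B8 has three neighbours. N3 carries a chain of four carbons through C4: C4 and C1 are methylene carbons, C5 is a methine carbon, and C9 is the terminal methylene carbon of the new double bond.

Barriers are told in electronic energy, at B3LYP-D3(BJ)/def2-SVP; barriers are heights above the reactant at its lowest located minimum; the geometries are those optimised in the gas phase, and a solvent model enters by single-point energies on them.

For this step a barrier of 7.9 kcal/mol in the gas phase stands beside one of 8.6 kcal/mol in a conductor-like polarizable continuum model of toluene; the shift with the change of medium is +0.7 kcal/mol.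

In the class as counted, 81 steps, the median of the shifts is +1.2 kcal/mol, and +0.5 kcal/mol to +1.8 kcal/mol is the span of eight in ten; this step is one of the counted; it lies within that span.

As for a further step of this class, the barrier in the conductor-like model of toluene is estimated as the one in the gas phase plus 1.2 kcal/mol; the margin that goes with the estimate is 0.7 kcal/mol, the farthest that the span runs from its median; the margin is as wide as the shift scatters in the class and says nothing of a model's accuracy; the margin of this class is larger than half of its median shift (0.7 kcal/mol against 1.2 kcal/mol): in eight of ten counted steps the barrier shifts the same way, by +0.5 kcal/mol at one end and +1.8 kcal/mol at the other.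

With this step's own numbers the rule reads 7.9 kcal/mol plus 1.2 kcal/mol, or 9.1 kcal/mol; computed in the conductor-like model of toluene, the barrier is 8.6 kcal/mol; the gap, 0.5 kcal/mol, lies inside the margin; without the 1.2 kcal/mol of the rule the gap is 0.7 kcal/mol.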